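`C/[C:7]([CH3:5])=[C:8](\C#N)[CH:9]=[O:3]`

A: Start with C9, the carbonyl carbon: it bears O3 and sits on C8, which also carries the cyano group. C8 is double-bonded to C7, and C7 bears two methyl groups. One of those methyl groups is C5, and it holds H5. The step as drawn is `C/[C:7]([CH3:5])=[C:8](\C#N)[CH:9]=[O:3]>>C[C:7](=[CH2:5])/[C:8](C#N)=[CH:9]\[OH:3]`.

B: Which bonds change in that drawing?

A: H5-O3 forms and H5-C5 breaks. C5-C7 and C8-C9 each rise to a double bond, while C7-C8 and C9-O3 each drop to a single bond. The step drawn here, read from left to right, is a [1,5] sigmatropic shift of hydrogen from a methyl group, cis to the carbonyl group, to the oxygen of an enone or enal, giving a dienol.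

B: Where were the structures found?

A: The saddle point and the minima on both sides were optimised at B3LYP-D3(BJ)/def2-SVP. Every other level here is a single point on those geometries.

B: Then two things are open. How high is the barrier for carrying H5 over to O3, and how far does that number differ from level to level?

A: The setting, unless another is named: electronic energy, B3LYP-D3(BJ)/def2-SVP, the gas phase; a barrier is measured from the reactant at its lowest located minimum.

B: Shifts first, then. What of the level that differs from the geometry's own by one term?

A: From B3LYP-D3(BJ)/def2-SVP to B3LYP/def2-SVP//B3LYP-D3(BJ)/def2-SVP the barrier, counted from the reactant at its lowest located minimum, moves by 0.2 kcal/mol, which counts as about the same; both barriers are in electronic energy in the gas phase.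

B: And a change of basis set alone?

A: From B3LYP-D3(BJ)/def2-SVP to B3LYP-D3(BJ)/6-31G(d)//B3LYP-D3(BJ)/def2-SVP the barrier, counted from the reactant at its lowest located minimum, rises by 3.7 kcal/mol; both barriers are in electronic energy in the gas phase.

B: A second functional, with a new basis set as well?

A: From B3LYP-D3(BJ)/def2-SVP to PBE0-D3(BJ)/def2-TZVP//B3LYP-D3(BJ)/def2-SVP the barrier, counted from the reactant at its lowest located minimum, falls by 1.4 kcal/mol; both barriers are in electronic energy in the gas phase.

B: And the third functional, in its two basis sets?

A: From B3LYP-D3(BJ)/def2-SVP to ωB97X-D/6-311+G(d,p)//B3LYP-D3(BJ)/def2-SVP the barrier, counted from the reactant at its lowest located minimum, rises by 3.1 kcal/mol; both barriers are in electronic energy in the gas phase. With the basis set of the geometry's own level, from B3LYP-D3(BJ)/def2-SVP to ωB97X-D/def2-SVP//B3LYP-D3(BJ)/def2-SVP the barrier, counted from the reactant at its lowest located minimum, rises by 1.9 kcal/mol; both barriers are in electronic energy in the gas phase.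

B: Now the barriers themselves, in that order of levels?

A: With the saddle point and the minima on both sides kept as optimised at B3LYP-D3(BJ)/def2-SVP, the barrier in electronic energy above the reactant at its lowest located minimum in the gas phase comes to 25.9 kcal/mol at B3LYP-D3(BJ)/def2-SVP, 26.1 kcal/mol at B3LYP/def2-SVP, 29.6 kcal/mol at B3LYP-D3(BJ)/6-31G(d), 24.5 kcal/mol at PBE0-D3(BJ)/def2-TZVP, 29.0 kcal/mol at ωB97X-D/6-311+G(d,p) and 27.8 kcal/mol at ωB97X-D/def2-SVP.

B: And the two ends of the step, from the enal to the dienol, in the same order?

A: The list opens with a reaction energy between the reactant and the product, each at its lowest located minimum, in electronic energy at B3LYP-D3(BJ)/def2-SVP in the gas phase that comes to 9.4 kcal/mol, and beside it stands a reaction energy between the reactant and the product, each at its lowest located minimum, in electronic energy at B3LYP/def2-SVP//B3LYP-D3(BJ)/def2-SVP in the gas phase that comes to 9.7 kcal/mol. Then come a reaction energy between the reactant and the product, each at its lowest located minimum, in electronic energy at B3LYP-D3(BJ)/6-31G(d)//B3LYP-D3(BJ)/def2-SVP in the gas phase that comes to 13.2 kcal/mol and a reaction energy between the reactant and the product, each at its lowest located minimum, in electronic energy at PBE0-D3(BJ)/def2-TZVP//B3LYP-D3(BJ)/def2-SVP in the gas phase that comes to 7.7 kcal/mol. The third functional closes it with a reaction energy between the reactant and the product, each at its lowest located minimum, in electronic energy at ωB97X-D/6-311+G(d,p)//B3LYP-D3(BJ)/def2-SVP in the gas phase that comes to 9.1 kcal/mol and a reaction energy between the reactant and the product, each at its lowest located minimum, in electronic energy at ωB97X-D/def2-SVP//B3LYP-D3(BJ)/def2-SVP in the gas phase that comes to 9.7 kcal/mol.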